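`C/[N:9]=[CH:7]/[C:2](Br)=[N+:8]=[N-:3]`

A methyl group sits on the imine nitrogen N9 and a hydrogen on the imine carbon C7, while a bromine atom and the diazo group share the neighbouring carbon C2 in `C/[N:9]=[CH:7]/[C:2](Br)=[N+:8]=[N-:3]>>C[n:9]1[cH:7][c:2](Br)[n:8][n:3]1`. The step drawn here, read from left to right, is a ring closure of an alpha-diazoimine to a 1,2,3-triazole. The reactant is an open chain running N9, C7, C2, N8, N3: a double bond joins N9 to C7, a single bond links C7 to C2, and C2 is double-bonded to N8, which bears the positive formal charge, while the terminal N3 bears the negative one. The two ends of this chain join as N9-N3 forms. N9-C7 and C2-N8 drop to single bonds, and C7-C2 rises to a double bond. New in `C[n:9]1[cH:7][c:2](Br)[n:8][n:3]1` is a five-membered ring that carries no formal charge. N9 now bears the methyl group, C7 and N3. Barriers from the reactant at its lowest located minimum, in electronic energy, in the gas phase, on geometries optimised at B3LYP-D3(BJ)/def2-SVP. 7.8 kcal/mol at B3LYP-D3(BJ)/def2-SVP, 8.9 kcal/mol at B3LYP-D3(BJ)/def2-TZVP: this step's barrier moves by +1.1 kcal/mol between the two. The 80 steps of its class computed alike show +1.0 kcal/mol in the median for that change, eight of ten between +0.5 kcal/mol and +1.3 kcal/mol: this step lies inside that span. To estimate the barrier at B3LYP-D3(BJ)/def2-TZVP of a next step computed alike, take its barrier at B3LYP-D3(BJ)/def2-SVP, add the median of the class and keep 0.5 kcal/mol as allowance; eight of ten or more of the counted steps lay inside. This step's own barriers, 7.8 kcal/mol at B3LYP-D3(BJ)/def2-SVP and 8.9 kcal/mol at B3LYP-D3(BJ)/def2-TZVP, differ by 1.1 kcal/mol; adding the median gives 8.8 kcal/mol and leaves 0.1 kcal/mol: within the allowance. The 80 steps counted include this step.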